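On the reactant side of `C[C@H:9]([C:3]#N)/[C:5](O)=[NH+:6]\[CH2-:4]>>C/[CH:9]=[C:5](\O)[NH:6][CH2:4][C:3]#N`, a cyano group and a methyl group sit on the stereocentre C9, a hydroxyl group sits on the neighbouring C5, and a methylene end, C4, is bonded to N6. In this step, as in every member of its class, a carbon-carbon bond forms, a carbon-carbon bond breaks, a carbon-carbon single bond becomes a double bond and a carbon-nitrogen double bond becomes a single bond; the members are steps that start from one molecule, all from a public data set and recomputed here. Membership goes by the changing bonds and by which of them share an atom, not by what else the molecule bears; the largest member has 9 non-hydrogen atoms. The reactant `[CH2-:4]/[NH+:6]=[C:5](/O)[C@H:9](C)[C:3]#N` is one open-chain molecule with two formal charges on directly bonded atoms: N6 carries a hydrogen and the positive charge, and C4 carries two hydrogens and the negative charge. C5 is joined to C9 by a single bond and to N6 by a double bond. C9 also bears one hydrogen. C3 is the carbon of the cyano group, and counting along the chain from C4 through N6, C5 and C9, it stands four bonds away from C4. In this step the cyano group passes from C9 to C4: C9-C3 breaks, C4-C3 forms, and C5-C9 rises to a double bond. The product `C/[CH:9]=[C:5](\O)[NH:6][CH2:4][C:3]#N` carries no formal charges; what is new in it is the cyano group on C4, a double bond at C9, which now bears only the methyl group and one hydrogen beyond C5, and a single bond from N6 to C5. Geometries from B3LYP-D3(BJ)/def2-SVP; on them electronic energies in the gas phase, barriers from the minimum at the reactant end of the path. +0.7 kcal/mol: by so much this step's barrier moves from B3LYP-D3(BJ)/def2-SVP, 14.7 kcal/mol, to ωB97M-V/def2-TZVP, 15.4 kcal/mol. Of its class 38 steps are computed alike: for them that move has a median of +0.7 kcal/mol, and eight of ten lie between -3.6 kcal/mol and +3.0 kcal/mol: this step lies inside that span. Here the allowance outweighs the class's median move, +0.7 kcal/mol; what carries over to a next step computed alike is the barrier at B3LYP-D3(BJ)/def2-SVP plus the class's median, with an allowance of 4.3 kcal/mol, as an estimate of the barrier at ωB97M-V/def2-TZVP: in the class itself that held for eight of ten or more of the steps. This step's own barriers, 14.7 kcal/mol at B3LYP-D3(BJ)/def2-SVP and 15.4 kcal/mol at ωB97M-V/def2-TZVP, differ by 0.7 kcal/mol; adding the median gives 15.4 kcal/mol and leaves 0.0 kcal/mol: within the allowance. This step is one of the 38 steps counted.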